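The ring of atoms in which the bonds change is where I start, and the reaction as drawn lays it out: `C=C/[CH:7]=[N+:6](\C)[CH2-:1].C[Se][CH:9]=[CH2:2]>>C=C[C@@H:7]1[N:6](C)[CH2:1][CH2:2][C@@H:9]1[Se]C`. At the transition state the reacting atoms form a ring of five, C7, N6, C1, C2 and C9, and this is the endo transition state. Take the two partners in turn. One partner, `C=C/[CH:7]=[N+:6](\C)[CH2-:1]`, is a chain of three atoms, C7, N6 and C1, with a formal plus charge on N6 and a formal minus charge on C1. C7 is joined to N6 by a double bond and carries one hydrogen and a vinyl group. N6 also carries a methyl group, and C1 is a methylene end. The other partner, `C[Se][CH:9]=[CH2:2]`, is a plain alkene of two carbons: C2 is its methylene end, and C9 carries one hydrogen and a methylseleno group.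

Now read across the two. The chain has two ends, C7 and C1, and the alkene has two ends, C9 and C2. As drawn, C7-C9 forms and C1-C2 forms, and these two new bonds close the ring. C7-N6 drops to a single bond, and C9-C2 drops to a single bond. The product, `C=C[C@H:7]1[C@@H:9]([Se]C)[CH2:2][CH2:1][N:6]1C`, is a neutral pyrrolidine with no formal charges left on N6 or C1. N6 keeps its methyl group, C7 keeps its vinyl group, and C9 keeps its methylseleno group. C1 and C2 are now neighbouring methylene groups in the ring. The vinyl group stays outside the ring and is untouched as drawn, and the methyl group on selenium takes no part either. C7 and C9 are stereocentres in the product as drawn.

Energies are electronic, at B3LYP-D3(BJ)/def2-SVP; the barrier is counted from the complex of the two partners; each number in a solvent rests on single points at the gas-phase geometries and is set against the gas phase; 0.5 kcal/mol or less counts as about the same. For these two partners the calculation finds a barrier of 4.1 kcal/mol in the gas phase. For acetonitrile, the conductor-like model lowers the barrier by 0.2 kcal/mol; SMD leaves it unchanged to the tenth of a kcal/mol: both count as about the same as in the gas phase. For toluene, the conductor-like model lowers the barrier by 0.1 kcal/mol; SMD lowers it by 0.1 kcal/mol: both count as about the same as in the gas phase. Acetonitrile and toluene leave the barrier about where the other does, 0.1 kcal/mol apart, both in the conductor-like model. The charges are IAO charges. The labelled atoms are, as drawn, C1, N6 and C7 of the three-atom chain and C2 and C9 of the alkene: C7-C9 and C1-C2 are the new bonds, and C7-N6 and C9-C2 each drop to a single bond. Signs aside, the labelled atoms bear 0.14 e less charge at the transition state than at the reactant end of the path. In every 100 steps computed alike whose labelled atoms bear over 0.10 e less charge, signs aside, at the transition state, acetonitrile in the conductor-like model lowers the barrier in 31, raises it in 33 and leaves it about the same in 36: this step belongs to the 36 with about the same barrier; in SMD acetonitrile leaves this step's barrier about the same.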